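`C[S@:6]([CH2:1][CH:7]=[CH2:2])=[N:8]S(=O)(=O)c1ccccc1Cl`

Sulfur S6 in `C[S@:6]([CH2:1][CH:7]=[CH2:2])=[N:8]S(=O)(=O)c1ccccc1Cl` carries three groups: a methyl group, an allyl chain bound through its methylene carbon C1, and N8, drawn with a double bond to sulfur. S6 is drawn with a defined configuration. N8 has one further substituent, an arylsulfonyl group whose benzene ring has a chlorine on the carbon next to the one bearing the sulfonyl sulfur. Along the allyl chain, C1 is joined by a single bond to the methine carbon C7, and C7 by a double bond to the terminal methylene carbon C2. The whole step as drawn is `C[S@:6]([CH2:1][CH:7]=[CH2:2])=[N:8]S(=O)(=O)c1ccccc1Cl>>C[S:6][N:8](S(=O)(=O)c1ccccc1Cl)[CH2:2][CH:7]=[CH2:1]`. The step drawn here, read from left to right, is a [2,3] rearrangement of an allyl sulfilimine to an N-allyl sulfenamide. C2-N8 forms, joining the terminal alkene carbon to the nitrogen. C1-S6 breaks, detaching the allyl chain from sulfur. Inside the chain, C7-C1 rises to a double bond and C2-C7 drops to a single bond. The link between sulfur and nitrogen is drawn double on the left and single on the right. In the product `C[S:6][N:8](S(=O)(=O)c1ccccc1Cl)[CH2:2][CH:7]=[CH2:1]`, N8 bears the allyl chain through C2, and C1 is now the terminal alkene carbon. S6 has two neighbours, the methyl group and N8, and the drawing marks no configuration there. Gas phase, electronic energies, barriers from the reactant at its lowest located minimum; the geometries come from B3LYP-D3(BJ)/def2-SVP. This step's barrier is 10.7 kcal/mol at B3LYP-D3(BJ)/def2-SVP and 14.6 kcal/mol at B3LYP-D3(BJ)/def2-TZVP: it moves by +3.9 kcal/mol. In its class the 70 steps computed alike have a median move of +3.6 kcal/mol; eight of ten of those steps lie between +2.7 kcal/mol and +4.5 kcal/mol: this step lies inside that span. For a next step computed alike expect the barrier at B3LYP-D3(BJ)/def2-TZVP within 0.9 kcal/mol of its barrier at B3LYP-D3(BJ)/def2-SVP plus the class's median: it held in eight of ten or more of these steps. Left as it stands, this step's 10.7 kcal/mol at B3LYP-D3(BJ)/def2-SVP lies 3.9 kcal/mol from its barrier at B3LYP-D3(BJ)/def2-TZVP; the class's median added gives a sum of 14.3 kcal/mol, 0.3 kcal/mol away: within the allowance. None of the 70 steps counted is this step. On the same geometries the more reliable ωB97M-V/def2-TZVP gives this step a barrier of 21.8 kcal/mol.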